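Reactant end of the path, nothing has started to change: `C=CC[N+:3](=[CH2:5])[O-:7].FC(F)(F)[CH:1]=[CH2:6]>>C=CC[N:3]1[CH2:5][CH2:6][C@H:1](C(F)(F)F)[O:7]1`. As drawn, from left to right, this step is a 1,3-dipolar cycloaddition of a nitrone to an alkene.

Note to self: read the left side atom by atom. The nitrone has N3 at its centre. N3 is double-bonded to C5, single-bonded to O7 and single-bonded to the methylene carbon of an allyl group. The formal charges as drawn are plus on N3 and minus on O7. C5 is a bare methylene end, carrying two hydrogens. O7 has no substituent. The alkene is a three-carbon molecule with its double bond between C1 and C6. C6 is the methylene end, and C1 carries one hydrogen and the trifluoromethyl group. The atoms to watch are C5, N3 and O7 on the nitrone, and C6 and C1 on the alkene.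

Now the bonds, read from left to right. Two bonds form. C5-C6 joins the methylene end of the nitrone to the methylene end of the alkene. O7-C1 joins the oxygen to the carbon bearing the trifluoromethyl group. C5-N3 drops to a single bond, and C6-C1 drops to a single bond. N3-O7 is a single line on both sides of the drawing, so the drawing alone says nothing about it.

The product is one neutral molecule with a five-membered ring, running N3, C5, C6, C1, O7 and back to N3. The ring nitrogen and the ring oxygen are direct neighbours. The allyl group stays on N3, and its own double bond is drawn unchanged on both sides. The trifluoromethyl group stays on C1, which is drawn as a stereocentre with one configuration and sits next to the ring oxygen. C5 and C6 are ring methylene groups in the product.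

Between the two ends lies one saddle point, where the reacting atoms form a ring of five atoms, and the shape there is exo. The question for these notes: how far along the path do C5-C6 and O7-C1 stand at that saddle point?

Counted from the complex of the two partners, the energies are electronic, at B3LYP-D3(BJ)/def2-SVP in the gas phase; how far a bond has come is measured by the share made of its change in Wiberg bond order from end to end of the path. The barrier comes to 8.5 kcal/mol, the reaction energy to -29.1 kcal/mol. The saddle point in numbers: C5-C6 2.14 Å (bond order 0.41) and O7-C1 2.16 Å (bond order 0.32). There the two forming bonds have come 35% of their way on the mean; in its class, 415 steps computed alike, the median is 39% and eight of ten lie between 30% and 42%: this step lies inside that span. These steps split at their median reaction energy, -20.9 kcal/mol: the more downhill half has its saddle points at a median of 37%, the other half at 41%: in this class the bonds have come less far at the saddle points of the more downhill steps; this step is of the more downhill half. Over 87 classes computed alike the classes' saddle points lie at a median of 27% in the most downhill third of the classes, by their median reaction energies (-107.9 kcal/mol to -31.5 kcal/mol), of 39% in the middle third and of 51% in the third at the uphill end (-9.5 kcal/mol to +39.7 kcal/mol); this step's class, at -20.9 kcal/mol, stands in the middle third; for related steps textbooks know this direction, the more downhill the earlier the saddle point, as the Hammond postulate. Within 9 points of the median of this step's class: there lie eight of ten or more of its steps, and so much a next step of the class has to allow for; less far the more downhill that next step is.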